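Two bonds carry the change in `CO[C:6](=[O:8])[CH2:7][Si:9](C)(C)C>>CO[C:6]([O:8][Si:9](C)(C)C)=[CH2:7]`: Si9-O8 forms and Si9-C7 breaks. In the reactant `CO[C:6](=[O:8])[CH2:7][Si:9](C)(C)C` the trimethylsilyl group stands on the methylene carbon C7, which is joined to the ester carbon C6, and C6 bears the carbonyl oxygen O8 as well as the methoxy group. In the product `[CH2:7]=[C:6](OC)[O:8][Si:9](C)(C)C` the same silyl group stands on O8. The silicon atom therefore passes from C7 to O8 across C6, and the drawn structures show what the skeleton between them does. C7-C6 rises to a double bond. C6-O8 drops to a single bond. The methoxy group and the three methyl groups on silicon are bonded in the same way on both sides. No second molecule takes part, so reactant and product are isomers, and each side of the equation is a single species.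

The saddle point and the minima on both sides were optimised at B3LYP-D3(BJ)/def2-SVP in the gas phase, and every other level enters as a single point on those structures. How high does the saddle point lie above the reactant? What does each of the other levels give for that height, and what for the energy of the reaction? By how much does each number differ from that of the geometry's own level? For what comes next, energies are given in electronic energy at B3LYP-D3(BJ)/def2-SVP in the gas phase, unless something else is named, and a barrier is counted from the reactant at its lowest located minimum.

For the climb to the saddle point, keeping the structures of the saddle point and of the minima on both sides as B3LYP-D3(BJ)/def2-SVP gave them, the barrier in electronic energy above the reactant at its lowest located minimum in the gas phase is 40.7 kcal/mol at B3LYP-D3(BJ)/def2-SVP, 40.1 kcal/mol at B3LYP/6-31G(d), 43.2 kcal/mol at ωB97X-D/6-311+G(d,p) and 40.4 kcal/mol at ωB97X-D/def2-TZVP.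

The energy of the isomerisation is taken in the same order of levels. The geometry's own level yields a reaction energy of 4.9 kcal/mol in electronic energy between the separate, relaxed molecules of the two sides at B3LYP-D3(BJ)/def2-SVP in the gas phase. With the other basis set the calculation finds a reaction energy of 5.1 kcal/mol in electronic energy between the separate, relaxed molecules of the two sides at B3LYP/6-31G(d)//B3LYP-D3(BJ)/def2-SVP in the gas phase. Next comes a reaction energy of 9.2 kcal/mol in electronic energy between the separate, relaxed molecules of the two sides at ωB97X-D/6-311+G(d,p)//B3LYP-D3(BJ)/def2-SVP in the gas phase. The remaining single point has a reaction energy of 5.6 kcal/mol in electronic energy between the separate, relaxed molecules of the two sides at ωB97X-D/def2-TZVP//B3LYP-D3(BJ)/def2-SVP in the gas phase.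

There remain the shifts of the barrier, each level taken in turn. Set against B3LYP-D3(BJ)/def2-SVP, B3LYP/6-31G(d)//B3LYP-D3(BJ)/def2-SVP moves the barrier, counted from the reactant at its lowest located minimum, by 0.6 kcal/mol, which counts as about the same, both in electronic energy in the gas phase. Set against B3LYP-D3(BJ)/def2-SVP, ωB97X-D/6-311+G(d,p)//B3LYP-D3(BJ)/def2-SVP raises the barrier, counted from the reactant at its lowest located minimum, by 2.5 kcal/mol, both in electronic energy in the gas phase. Set against B3LYP-D3(BJ)/def2-SVP, ωB97X-D/def2-TZVP//B3LYP-D3(BJ)/def2-SVP moves the barrier, counted from the reactant at its lowest located minimum, by 0.3 kcal/mol, which counts as about the same, both in electronic energy in the gas phase.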